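`Clc1ccc([C:6]#[N+:8][S-:2])cc1.NC(=O)[CH:7]=[CH2:9]`

Which bonds have to be made and which broken between C6, C9, S2 and C7 in `Clc1ccc([C:6]#[N+:8][S-:2])cc1.NC(=O)[CH:7]=[CH2:9]>>NC(=O)[C@H:7]1[S:2][N:8]=[C:6](c2ccc(Cl)cc2)[CH2:9]1`?

The step drawn here, read from left to right, is a 1,3-dipolar cycloaddition of a nitrile sulfide to an alkene. Two bonds form: C6-C9 and S2-C7. No bond is drawn as broken outright. C9-C7, drawn double on the left, drops to a single bond, and C6-N8, drawn triple on the left, is drawn double on the right.

Two molecules stand on the left. One is the nitrile sulfide `[S-:2][N+:8]#[C:6]c1ccc(Cl)cc1`. Its reacting chain runs from C6 through N8 to S2, with a formal positive charge on N8 and a formal negative charge on S2. C6 carries a phenyl ring with a chlorine para to it, and S2 is a terminal atom, bonded to N8 alone. The other molecule is the alkene `[CH2:9]=[CH:7]C(N)=O`, acrylamide. C9 is its methylene end, with two hydrogens. C7 carries one hydrogen and the amide group, whose carbonyl carbon bears an amino group.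

The right side holds one molecule, `NC(=O)[C@@H:7]1[CH2:9][C:6](c2ccc(Cl)cc2)=[N:8][S:2]1`. It is built on a five-membered ring of one sulfur, one nitrogen and three carbons, and it has no formal charges. C6 now has three neighbours: N8, C9 and a carbon of the chlorophenyl ring. C9 is a ring methylene carbon between C6 and C7. C7 carries S2, C9, the amide carbon and one hydrogen, and the drawing gives it a defined configuration.

Only the level of the energy changes: the geometries are those of B3LYP-D3(BJ)/def2-SVP; each reaction energy is taken between the separate, relaxed molecules of the two sides; all energies are electronic energies in the gas phase. For this step the calculation gives a reaction energy of -46.6 kcal/mol at B3LYP-D3(BJ)/def2-SVP and of -42.7 kcal/mol at B3LYP-D3(BJ)/def2-TZVP; the shift is +3.9 kcal/mol. Among the 792 steps counted for this class, shifts run from +2.7 kcal/mol to +4.7 kcal/mol in eight cases of ten, with a median of +3.6 kcal/mol; this step, one of those counted, lies inside that span. For a further step in this class, add 3.6 kcal/mol to the value at B3LYP-D3(BJ)/def2-SVP, and the result estimates its reaction energy at B3LYP-D3(BJ)/def2-TZVP, with a margin of 1.1 kcal/mol, that span's farthest reach from its median; it is the shift's spread that the margin measures: how near either level comes to the true value is another matter. For this step the rule yields -46.6 kcal/mol plus 3.6 kcal/mol, that is -43.0 kcal/mol, where B3LYP-D3(BJ)/def2-TZVP gives -42.7 kcal/mol; 0.3 kcal/mol apart, inside the margin. With the geometries unchanged, a better level, ωB97M-V/def2-TZVP, gives this step a reaction energy of -54.1 kcal/mol.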